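Here is what the forecaster saw, and you should look at it the same way: `Sc1nnc(n1/N=C/[c:8]1ccc[c:9]([cH:7]1)[N+](=O)[O-])-c1c(nc(s1)-c1ccccc1)C.F[C:2](F)F>>s1c(-c2n(c(S)nn2)/N=C/[C:8]2[C@H:7]([C:9](=CC=C2)[N+]([O-])=O)[C:2](F)(F)F)c(C)nc1-c1ccccc1`. The forecaster thought at once of a very reactive, strongly pyramidal radical meeting a ring carbon. What happens here is an attack of a small carbon radical on a ring carbon of a six-membered aromatic ring. You can read off the drawing that C7 bears a hydrogen, that C8 and C9 flank it, and that C9 bears the nitro group. One new bond forms, C7-C2.

What should you make of that bond? The forecaster reasoned that forming a carbon-carbon sigma bond should be clearly exothermic, and that the transition state should be early with a low barrier.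

What would pull the other way? The forecaster argued that the nitro group and the imine-bearing carbon would withdraw electron density, and that this would slightly slow an electrophilic radical. It reasoned that the substituted neighbours of C7 would also get in the way of the incoming group, the nitro oxygens above all.

And the unpaired spin? The forecaster expected it to sit mainly on C8, C9 and the ring carbon para to C7, and to spread into the imine and the nitro group. That should offset part of the penalty.

How did these add up in the forecaster's estimate? The forecaster judged that weak attraction in the approaching pair would lower the barrier somewhat, while the deactivation and the hindrance would raise it modestly.

How long should C7-C2 be at the transition state? The forecaster expected it to stay well beyond a normal single bond, with the deactivated ring shifting the transition state a little later than an extremely early one.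

Now the calculation. The zero is the isolated molecules, with gas-phase electronic energy. Behind geometries and energies stands OrbMol v2, which is a neural network potential.

So how high is the climb? You are looking at a barrier of 2.8 kcal/mol. The blind forecast of 4.0 kcal/mol for the barrier turned out 1.2 kcal/mol too high. For the step as a whole, you get a -23.7 kcal/mol reaction energy, between the separated, relaxed molecules of both sides. The path started from one starting conformer.

Turn next to the two ring bonds at C7. The optimised structures show a C8-C7 distance of 1.39 Å at the path's start, C8-C7 measuring 1.41 Å in the transition structure and C8-C7 measuring 1.51 Å in the path's last minimum. Across C7 you find a C9-C7 separation of 1.38 Å at the path's start, C9-C7 measuring 1.41 Å in the transition state and C9-C7 measuring 1.49 Å at the path's product end.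

What about the new bond itself? The calculation finds C7-C2 of length 1.55 Å at the product end and C7-C2 measuring 2.21 Å in the transition state. The forecast of 2.28 Å for C7-C2 turned out 0.07 Å too long. The potential approximates ωB97M-V with def2-TZVPD. To match DFT on similar steps, the energy of the separated reactants was raised by four tenths of a kcal/mol.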